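The question: in the step `COc1ccc(/[CH:8]=[CH:6]/[CH2:9][SiH2:7]C)cc1>>COc1ccc([C@H:8]([CH:6]=[CH2:9])[SiH2:7]C)cc1`, how high is the barrier, and on what does the quoted number depend?

Si7-C8 has to form and Si7-C9 has to break. Si7 carries a methyl group and two hydrogens. It starts on C9, the methylene end of the chain, and arrives at C8, the carbon that bears the methoxy-substituted benzene ring. C6 stands between these two carbons. In the drawn structures C6-C8 drops to a single bond and C9-C6 rises to a double bond. The step drawn here, read from left to right, is a 1,3-silyl shift of an allylsilane.

How high is the saddle point that separates these two structures, and does its height stay one number when the kind of energy, the level of theory or the medium is changed? One convention comes before any number: barriers are counted from the reactant at its lowest located minimum; unless something else is named they are given in electronic energy, in the gas phase, at ωB97M-V/def2-TZVP//B3LYP-D3(BJ)/def2-SVP. The calculation finds a barrier of 49.5 kcal/mol in electronic energy above the reactant at its lowest located minimum at ωB97M-V/def2-TZVP//B3LYP-D3(BJ)/def2-SVP in the gas phase.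

Now the kind of energy changes, while the structures stay as they are. With zero-point energy the step has a barrier of 48.2 kcal/mol in electronic energy with zero-point energy above the reactant at its lowest located minimum at ωB97M-V/def2-TZVP//B3LYP-D3(BJ)/def2-SVP in the gas phase. The enthalpy of activation is the enthalpy of the transition state minus that of the reactant: the electronic difference with zero-point energy, thermal energy and the pressure-volume term included. In that kind of energy the saddle point carries a barrier of 47.9 kcal/mol in enthalpy above the reactant at its lowest located minimum at ωB97M-V/def2-TZVP//B3LYP-D3(BJ)/def2-SVP in the gas phase. Free energy comes next, and the harmonic treatment brings a barrier of 49.0 kcal/mol in free energy (harmonic, 1 atm) above the reactant at its lowest located minimum at ωB97M-V/def2-TZVP//B3LYP-D3(BJ)/def2-SVP in the gas phase. At the other standard state the calculation has a barrier of 49.0 kcal/mol in free energy (harmonic, 1 M) above the reactant at its lowest located minimum at ωB97M-V/def2-TZVP//B3LYP-D3(BJ)/def2-SVP in the gas phase. Treating the low modes after Grimme brings a barrier of 48.8 kcal/mol in free energy (low modes after Grimme, 1 atm) above the reactant at its lowest located minimum at ωB97M-V/def2-TZVP//B3LYP-D3(BJ)/def2-SVP in the gas phase. The same treatment at the other standard state leaves a barrier of 48.8 kcal/mol in free energy (low modes after Grimme, 1 M) above the reactant at its lowest located minimum at ωB97M-V/def2-TZVP//B3LYP-D3(BJ)/def2-SVP in the gas phase.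

What happens when the geometries stay and the level is exchanged? Keeping the structures of the saddle point and of the minima on both sides as B3LYP-D3(BJ)/def2-SVP gave them, the barrier in electronic energy above the reactant at its lowest located minimum in the gas phase is 50.1 kcal/mol at B3LYP-D3(BJ)/def2-SVP, 52.7 kcal/mol at B3LYP/6-31G(d), 49.0 kcal/mol at M06-2X/6-311+G(d,p), 50.3 kcal/mol at ωB97X-D/def2-TZVP and 49.5 kcal/mol at ωB97M-V/def2-TZVP. Each of these can also be read against the level that produced the geometries. One at a time, set against B3LYP-D3(BJ)/def2-SVP, B3LYP/6-31G(d)//B3LYP-D3(BJ)/def2-SVP raises the barrier, counted from the reactant at its lowest located minimum, by 2.6 kcal/mol, both in electronic energy in the gas phase, and set against B3LYP-D3(BJ)/def2-SVP, M06-2X/6-311+G(d,p)//B3LYP-D3(BJ)/def2-SVP lowers the barrier, counted from the reactant at its lowest located minimum, by 1.1 kcal/mol, both in electronic energy in the gas phase. In the third comparison, set against B3LYP-D3(BJ)/def2-SVP, ωB97X-D/def2-TZVP//B3LYP-D3(BJ)/def2-SVP moves the barrier, counted from the reactant at its lowest located minimum, by 0.2 kcal/mol, which counts as about the same, both in electronic energy in the gas phase.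

Last comes the medium, with two solvents and two continuum models of each. For the one solvent, going from the gas phase to a conductor-like polarizable continuum model of acetonitrile at B3LYP-D3(BJ)/def2-SVP, in electronic energy, lowers the barrier, counted from the reactant at its lowest located minimum, by 1.2 kcal/mol, and going from the gas phase to the SMD (solvation model based on density) continuum model of acetonitrile at B3LYP-D3(BJ)/def2-SVP, in electronic energy, moves the barrier, counted from the reactant at its lowest located minimum, by 0.9 kcal/mol, which counts as about the same. For the other, going from the gas phase to a conductor-like polarizable continuum model of toluene at B3LYP-D3(BJ)/def2-SVP, in electronic energy, moves the barrier, counted from the reactant at its lowest located minimum, by 0.6 kcal/mol, which counts as about the same, and going from the gas phase to the SMD (solvation model based on density) continuum model of toluene at B3LYP-D3(BJ)/def2-SVP, in electronic energy, moves the barrier, counted from the reactant at its lowest located minimum, by 0.1 kcal/mol, which counts as about the same.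

Where does the step lead? The step has a reaction energy of 4.6 kcal/mol in electronic energy between the minima at the two ends of the path at ωB97M-V/def2-TZVP//B3LYP-D3(BJ)/def2-SVP in the gas phase. The path shows a reaction energy of 6.5 kcal/mol in electronic energy between the minima at the two ends of the path at B3LYP-D3(BJ)/def2-SVP in the gas phase.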